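The fluoro member is `O=[C:3]=[CH:4]F.COC(OC)[CH:9]=[O:5]>>COC(OC)[C@H:9]1[C@@H:4](F)[C:3](=O)[O:5]1`, and the bromo member is `O=[C:3]=[CH:4]Br.COC(OC)[CH:9]=[O:5]>>COC(OC)[C@@H:9]1[C@H:4](Br)[C:3](=O)[O:5]1`.

One class holds both reactions shown: taken from left to right as drawn, either one is a [2+2] cycloaddition of a ketene with a carbonyl compound to a beta-lactone.

Both reactions start from the same aldehyde, `COC([CH:9]=[O:5])OC`, whose carbonyl group is C9 double-bonded to O5, with C9 attached to a carbon carrying two methoxy groups. Beside it on the left-hand side stands a ketene: `O=[C:3]=[CH:4]F` in the fluoro member, `O=[C:3]=[CH:4]Br` in the bromo member, each with C3 double-bonded to C4 and to an oxygen. On the right-hand side of each stands one molecule, the beta-lactone: `COC(OC)[C@@H:9]1[O:5][C:3](=O)[C@@H:4]1F` in the fluoro member, `COC(OC)[C@H:9]1[O:5][C:3](=O)[C@H:4]1Br` in the bromo member. That molecule holds a four-membered ring. The right-hand side has two bonds that the left-hand side lacks: C4-C9 forms between the ketene carbon C4 and the aldehyde carbon C9, and C3-O5 forms between the ketene carbon C3 and the aldehyde oxygen O5. Two double bonds of the left-hand side are gone: C4-C3 drops to a single bond, and C9-O5 drops to a single bond. The one group that changes from member to member is the halogen on C4: fluorine in the fluoro member, bromine in the bromo member. On both sides it sits directly on C4, an atom whose bonds change: on the left-hand side at the ketene end, on the right-hand side on the ring carbon between C3 and C9.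

A difference of 1.0 kcal/mol or less is too close to call; above that, the lower reaction energy is the more negative or less positive one; the four reaction energies are electronic energies, computed at B3LYP-D3(BJ)/def2-SVP; a reaction energy is, for both members, the difference between the separate, relaxed molecules of the two sides, left-hand side subtracted from right-hand side; the four numbers rest on the structures optimised in the gas phase.

The reaction energies in the gas phase are -47.3 kcal/mol (the fluoro member) and -38.7 kcal/mol (the bromo member); the difference comes to 8.6 kcal/mol, and the lower value belongs to the fluoro member.

For the reaction energy in a conductor-like polarizable continuum model of toluene the calculation returns -47.5 kcal/mol for the fluoro member and -38.9 kcal/mol for the bromo member; the two differ by 8.6 kcal/mol, with the fluoro member the lower.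

Subtracting the fluoro member's reaction energy from the bromo member's gives the energy of a formal exchange: the bromo member's reaction forwards, the fluoro member's backwards.

The fluoro member's reaction energy shifts by -0.2 kcal/mol between the gas phase and the conductor-like model of toluene; the bromo member's shifts by -0.2 kcal/mol: the difference stays at +8.6 kcal/mol, the same to the tenth.

The count for this class covers 461 pairs built from 357 reactions: this change of medium shifts a reaction energy by 0.2 kcal/mol and the difference within a pair by 0.2 kcal/mol, median sizes; in eight pairs out of ten the difference changes by at most 0.4 kcal/mol; a lower member can be named in the gas phase in 393 pairs: in the conductor-like model of toluene the same member is lower in 387, the other in none, and the call is too close in 6; this pair is part of that count.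

Given a further pair from this class, take the difference as it stands in the gas phase and use that value in the conductor-like model of toluene: eight pairs out of ten stay within 0.4 kcal/mol; of the 393 ranked pairs the ranking survives in 387; in this class one reaction energy alone shifts no more than a difference changes: 0.2 kcal/mol against 0.2 kcal/mol in the median; agreement between the two settings is counted; the accuracy of the continuum model is a separate matter.

The rule holds exactly here: the difference is the same to the tenth at both settings; the fluoro member stays the lower member, in the gas phase and in the conductor-like model of toluene.

How often such an estimate holds was counted on some computed cases of the class; for further cases it may hold less often.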